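Look at the drawing with me: `COC[C:11](/[CH:3]=[CH:9]\[CH:1]=[CH2:10])=[CH:8]/[CH:2]=[CH2:6]>>COC[C:11]1=[CH:3]/[CH:9]=[CH:1]\[CH2:10][CH2:6]/[CH:2]=[CH:8]\1`. What sits on the two chain ends, C10 and C6? Hydrogens alone: both are bare methylene ends. The methoxymethyl group stands on C11, an inner carbon of the chain, joined to C3 and C8. The new bond is C10-C6. Drawn double in the chain, C10-C1, C9-C3, C11-C8 and C2-C6 drop to single bonds; drawn single, C1-C9, C3-C11 and C8-C2 rise to double bonds. The product carries a ring of eight carbons.

As drawn, from left to right, this step is an 8 pi electrocyclic ring closure of an octatetraene. The barrier is counted from the lowest conformer of the tetraene; the reactant end of the computed path is a coiled form of the chain that lies above that conformer, so a height counted from that end is smaller and is not the barrier of the reaction.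

What, then, do you call the barrier of this step? How high is it, from which minimum do you count, and what becomes of the number when you change the level or the medium? Our baseline runs like this: the level is ωB97M-V/def2-TZVP//B3LYP-D3(BJ)/def2-SVP in the gas phase, the energies are given in electronic energy and a barrier is counted from the reactant at its lowest located minimum, unless something else is named.

How high is the saddle point? The calculation gives a 15.0 kcal/mol barrier above the reactant at its lowest located minimum, in electronic energy at ωB97M-V/def2-TZVP//B3LYP-D3(BJ)/def2-SVP in the gas phase.

Now the starting point. What if you take the minimum at the reactant end of the path as your zero? Count from there and you get an 8.0 kcal/mol barrier above the minimum at the reactant end of the path, in electronic energy at ωB97M-V/def2-TZVP//B3LYP-D3(BJ)/def2-SVP in the gas phase.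

Next, keep the geometries and change the level. In the calculation, one set of structures, the saddle point and the minima on both sides as optimised at B3LYP-D3(BJ)/def2-SVP, gives a barrier in electronic energy above the reactant at its lowest located minimum in the gas phase of 12.1 kcal/mol at B3LYP-D3(BJ)/def2-SVP, 12.6 kcal/mol at B3LYP-D3(BJ)/def2-TZVP, 14.3 kcal/mol at M06-2X/def2-TZVP, 10.8 kcal/mol at PBE0-D3(BJ)/def2-SVP and 15.0 kcal/mol at ωB97M-V/def2-TZVP. What does each change amount to, set against the level of the geometries? Take the first comparison: from B3LYP-D3(BJ)/def2-SVP to B3LYP-D3(BJ)/def2-TZVP//B3LYP-D3(BJ)/def2-SVP the barrier, counted from the reactant at its lowest located minimum, moves by 0.5 kcal/mol: the two values count as about the same; both barriers are in electronic energy in the gas phase. And the second? From B3LYP-D3(BJ)/def2-SVP to M06-2X/def2-TZVP//B3LYP-D3(BJ)/def2-SVP the barrier, counted from the reactant at its lowest located minimum, rises by 2.2 kcal/mol; both barriers are in electronic energy in the gas phase. And the third? From B3LYP-D3(BJ)/def2-SVP to PBE0-D3(BJ)/def2-SVP//B3LYP-D3(BJ)/def2-SVP the barrier, counted from the reactant at its lowest located minimum, falls by 1.3 kcal/mol; both barriers are in electronic energy in the gas phase.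

Last, what happens when you surround the molecule with a continuum? Start with one solvent: the barrier, counted from the reactant at its lowest located minimum, moves by 0.4 kcal/mol on the way from the gas phase into a conductor-like polarizable continuum model of acetonitrile, at B3LYP-D3(BJ)/def2-SVP, in electronic energy: the two values count as about the same. With a second model of that solvent, the barrier, counted from the reactant at its lowest located minimum, moves by 0.1 kcal/mol on the way from the gas phase into the SMD (solvation model based on density) continuum model of acetonitrile, at B3LYP-D3(BJ)/def2-SVP, in electronic energy: the two values count as about the same. Now turn to the other solvent: the barrier, counted from the reactant at its lowest located minimum, moves by 0.2 kcal/mol on the way from the gas phase into a conductor-like polarizable continuum model of toluene, at B3LYP-D3(BJ)/def2-SVP, in electronic energy: the two values count as about the same. Its second model completes the set: the barrier, counted from the reactant at its lowest located minimum, moves by 0.4 kcal/mol on the way from the gas phase into the SMD (solvation model based on density) continuum model of toluene, at B3LYP-D3(BJ)/def2-SVP, in electronic energy: the two values count as about the same.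

Where does the step lead? The closure has a reaction energy that comes to -21.4 kcal/mol between the minima at the two ends of the path, in electronic energy at B3LYP-D3(BJ)/def2-SVP in the gas phase. It has a reaction energy that comes to -23.4 kcal/mol between the minima at the two ends of the path, in electronic energy at ωB97M-V/def2-TZVP//B3LYP-D3(BJ)/def2-SVP in the gas phase.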